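`CC[N-:4]/[N+:9](C)=[N:5]/C.C1[CH:6]=[CH:3]1`

N5-C6 and N4-C3 are the two bonds to make in `CC[N-:4]/[N+:9](C)=[N:5]/C.C1[CH:6]=[CH:3]1>>CC[N:4]1[N:9](C)[N:5](C)[C@@H:6]2C[C@H:3]12`.

The step drawn here, read from left to right, is a 1,3-dipolar cycloaddition of an azimine to an alkene.

The drawing has no bond that breaks. N5-N9 drops to a single bond. C6-C3 drops to a single bond. The azimine is an open chain of three nitrogens in a row: N4, N9, N5. N4 carries the formal negative charge and an ethyl group. N9, the middle atom, carries the formal positive charge and a methyl group. N5 carries a methyl group and the double bond to N9. The alkene is cyclopropene: C6 and C3 are its two alkene carbons, each with one hydrogen, and a methylene group joins them to close the three-membered ring. The product has a five-membered ring of N4, N9, N5, C6 and C3, and C6-C3 is shared with the three-membered ring. The formal charges are gone: N4, N9 and N5 are neutral, each with three single bonds. C6 and C3 are stereocentres in the product.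

Every structure stays as optimised in the gas phase; a solvent model changes the energy alone; every barrier is taken from the separated molecules; all barriers rest on electronic energies from B3LYP-D3(BJ)/def2-SVP. This step's barrier stands at 9.6 kcal/mol in a conductor-like polarizable continuum model of acetonitrile and at 9.5 kcal/mol in the SMD (solvation model based on density) continuum model of acetonitrile: the change of model shifts the barrier by -0.1 kcal/mol. Across the 224 steps counted in this class, the shifts centre on a median of -0.7 kcal/mol, with eight of ten inside -1.2 kcal/mol to -0.3 kcal/mol; this step belongs to those counted and lies above that span. Where a further step of this class comes in, the estimate of the barrier in the SMD model of acetonitrile is the value in the conductor-like model of acetonitrile less 0.7 kcal/mol, in most cases within 0.5 kcal/mol (so far does the span reach from its median); what the margin covers is the shift's spread among the counted steps, not a model's error; at 0.5 kcal/mol the margin is over half of the median's 0.7 kcal/mol: the rule says which way the barrier shifts rather than how far. Carried out on this step, the rule gives 9.6 kcal/mol less 0.7 kcal/mol, that is 8.9 kcal/mol; the barrier computed in the SMD model of acetonitrile is 9.5 kcal/mol, and that leaves 0.6 kcal/mol, outside the margin; had nothing been taken off, only 0.1 kcal/mol would lie between the two: this step is served better without the rule.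

How often such an estimate holds was counted on some computed cases of the class; for further cases it may hold less often.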